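Which bonds have to be made and broken, between which labelled atoms, in the step `C[C:7]#[N+:2][N-:1]c1ccccc1.FC(F)(F)[N:5]=[CH2:3]>>C[C:7]1=[N:2][N:1](c2ccccc2)[CH2:3][N:5]1C(F)(F)F`? The step drawn here, read from left to right, is a 1,3-dipolar cycloaddition of a nitrile imine to an imine. Two bonds have to be made: C7-N5, from the carbon end of the nitrile imine to the nitrogen of the imine, and N1-C3, from the nitrogen end of the nitrile imine to the methylene carbon of the imine. No bond has to be cut outright, and neither molecule sheds an atom. What changes besides is multiple bonding: C7-N2 is drawn triple on the left and double on the right, and N5-C3 drops to a single bond. The left side holds two molecules. The nitrile imine is an open chain, with a formal plus charge at N2 and a formal minus charge at N1, the end that takes up a new bond. C7, the other end, carries a methyl group, and N1 carries a phenyl group. In the imine, the nitrogen N5 carries a trifluoromethyl group, and C3 is a methylene end with two hydrogens. The right side holds one molecule, a neutral five-membered ring made of C7, N2, N1, C3 and N5, with three nitrogen atoms and two carbon atoms. In it C3 has single bonds only, and the formal charges of N2 and N1 are absent. Both reaction energies are differences between the separate, relaxed molecules of the two sides, product side less reactant side; throughout this class two molecules become one; a single level serves throughout, B3LYP-D3(BJ)/def2-SVP in the gas phase, for geometries and harmonic frequencies too. The electronic reaction energy of this step, -63.6 kcal/mol, becomes -59.0 kcal/mol with zero-point energy: the correction amounts to +4.6 kcal/mol. Zero-point energy is what vibrations hold even at absolute zero; two molecules end as one, so free motion has turned into further vibrations, and the product side holds more zero-point energy. Over 22,029 computed steps of every class in which two molecules become one (up to 28 non-hydrogen atoms), the correction has a median of +4.5 kcal/mol, and four in five lie between +3.4 kcal/mol and +5.6 kcal/mol; a step of an unknown class can go by this: add 4.5 kcal/mol to its electronic reaction energy, give or take 1.1 kcal/mol. That count is mostly of cycloadditions, though, and a whole class of any kind can lie outside its margin. Narrowed to this class (49 counted steps) the median correction is +5.3 kcal/mol and four in five fall between +4.6 kcal/mol and +6.3 kcal/mol; this step's own correction lies at the lower end of that range. With the class known, add 5.3 kcal/mol to a further step's electronic reaction energy to get the one with zero-point energy, with a margin of 1.0 kcal/mol (how far that range reaches from its median); the two margins come from how far the corrections scatter; the error of the level itself is in neither. On this step the coarser rule gives -59.1 kcal/mol against -59.0 kcal/mol computed: 0.1 kcal/mol apart, inside the coarser rule's margin of 1.1 kcal/mol. The class's rule on this step: -63.6 kcal/mol plus 5.3 kcal/mol gives -58.3 kcal/mol, 0.7 kcal/mol from the computed -59.0 kcal/mol, inside the class's margin of 1.0 kcal/mol; here the coarser rule comes nearer.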